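`C[CH:2]=[O:3].C/[CH:5]=[C:4](/C)N`

Four atoms make up the ring in which the bonds change at the saddle point, C2, O3, C5 and C4, and the drawn reaction shows where they come from: `C[CH:2]=[O:3].C/[CH:5]=[C:4](/C)N>>C[CH:2]1[O:3][CH:5](C)[C:4]1(C)N`. On the left stand two small molecules. The aldehyde `C[CH:2]=[O:3]` brings C2 and O3, joined by a double bond, with a methyl group on C2. The other partner, `C/[CH:5]=[C:4](/C)N`, brings C4 and C5, also joined by a double bond; C4 carries a methyl group and the amino group, and C5 carries a methyl group. In the product `C[CH:2]1[O:3][CH:5](C)[C:4]1(C)N` the new bond C4-C2 joins the two carbons, and the new bond C5-O3 closes the ring through oxygen. C4-C5 drops to a single bond, and C2-O3 drops to a single bond.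

For a chemist planning around this step, the questions are plain. How high is the barrier to this saddle point? How far does that number differ from one level of theory to the next?

The saddle point and the minima on both sides were optimised at B3LYP-D3(BJ)/def2-SVP in gas phase. M06-2X/def2-TZVP and ωB97M-V/def2-TZVP enter as single points on those same geometries. Before any number, the convention: barriers are counted from the separated molecules; unless something else is named they are given in electronic energy, in the gas phase, at B3LYP-D3(BJ)/def2-SVP.

Take the shifts now, one level at a time. In electronic energy in the gas phase, the change from B3LYP-D3(BJ)/def2-SVP to M06-2X/def2-TZVP//B3LYP-D3(BJ)/def2-SVP raises the barrier, counted from the separated molecules, by 2.9 kcal/mol. The remaining level comes next. In electronic energy in the gas phase, the change from B3LYP-D3(BJ)/def2-SVP to ωB97M-V/def2-TZVP//B3LYP-D3(BJ)/def2-SVP moves the barrier, counted from the separated molecules, by 0.8 kcal/mol, which counts as about the same.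

Now for the heights themselves, with the geometry's own level at the head: on the geometries optimised at B3LYP-D3(BJ)/def2-SVP, the saddle point's and those of the minima on both sides, the barrier in electronic energy above the separated molecules in the gas phase comes to 55.4 kcal/mol at B3LYP-D3(BJ)/def2-SVP, 58.3 kcal/mol at M06-2X/def2-TZVP and 56.2 kcal/mol at ωB97M-V/def2-TZVP.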